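`CCOC(=O)C[N+:6]([B-:9](F)(F)[CH2:7][CH:5]=[CH2:3])=[CH2:8]`

The ring in which the bonds change holds six atoms: C3, C5, C7, B9, N6 and C8. The reaction as drawn is `CCOC(=O)C[N+:6]([B-:9](F)(F)[CH2:7][CH:5]=[CH2:3])=[CH2:8]>>CCOC(=O)C[N:6]([B:9](F)F)[CH2:8][CH2:3][CH:5]=[CH2:7]`.

The step drawn here, read from left to right, is a transfer of the allyl group from boron to the imine carbon within the adduct of an allylborane with an imine, over a ring of six, giving an aminoborane.

What is the molecule on the left? It is the adduct, drawn with a positive charge on N6 and a negative charge on B9. The allyl group is attached to B9 through its methylene end C7, and its other end, C3, is doubly bonded to C5. C8 is the methylene carbon doubly bonded to N6.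

What is the molecule on the right? It is the aminoborane, drawn with no formal charges. C7 is the methylene end of a chain that stands on C8.

Which bonds are new, and which are gone? C3-C8 forms, a new carbon-carbon bond between two methylene carbons. C7-B9 breaks.

Which bonds change between double and single? C5-C7 rises to a double bond. C3-C5 drops to a single bond, and N6-C8 drops to a single bond.

What sits at the reacting atoms? B9 carries two fluorines, and N6 carries a methylene group bearing an ethyl ester. C3, C7 and C8 each bear two hydrogens, and C5 bears one.

Energies, geometries and harmonic frequencies alike come from B3LYP-D3(BJ)/def2-SVP, gas phase; for both reaction energies the reactant side's energy is taken off the product side's: a difference between the reactant and the product, each at its lowest located minimum; the class is one in which one molecule becomes another. This step's reaction energy: -27.5 kcal/mol in electronic energy, -25.3 kcal/mol with zero-point energy; the correction is +2.2 kcal/mol. Zero-point energy is what vibrations hold even at absolute zero; as many molecules leave as entered, and what changes is how stiff the vibrations are. Class aside, over 14,077 computed steps in which one molecule becomes another, none larger than 26 non-hydrogen atoms, the median of the corrections is 0.0 kcal/mol and four in five fall between -0.9 kcal/mol and +1.8 kcal/mol; so a step of no known class is estimated by its electronic reaction energy unchanged, with 1.8 kcal/mol as the margin. In this one class 42 steps are counted: median correction +1.8 kcal/mol, four fifths of them between +1.4 kcal/mol and +2.2 kcal/mol; the step told here stands at the upper end of that range. With the class known, add 1.8 kcal/mol to a further step's electronic reaction energy to get the one with zero-point energy, with a margin of 0.4 kcal/mol (how far that range reaches from its median); neither margin says how accurate a reaction energy is at this level: each measures the spread of the correction. Worked on this step, the rule by the count of molecules keeps -27.5 kcal/mol; computed: -25.3 kcal/mol; 2.2 kcal/mol apart, outside the count's margin of 1.8 kcal/mol. Worked with the class's median, -27.5 kcal/mol plus 1.8 kcal/mol comes to -25.7 kcal/mol, 0.4 kcal/mol from the computed -25.3 kcal/mol, inside the class's margin of 0.4 kcal/mol; the nearer estimate is the class's.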